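`C[C:7](=O)[C:6](N)=O.C[C:3]1=[CH:9]C1`

The ring of four atoms at the saddle point, C3, C7, C6 and C9, belongs to this reaction: `C[C:7](=O)[C:6](N)=O.C[C:3]1=[CH:9]C1>>C[C:7](=O)[C@@:3]1(C)C[C@H:9]1[C:6](N)=O`. Two carbon-carbon bonds form, a carbon-carbon bond breaks and a carbon-carbon double bond becomes a single bond: this step and the other members of its class, steps that start from two molecules, taken from a public data set and computed anew, share this pattern of bonds. The class takes in which changing bonds share an atom and leaves out all else in a structure; in size the members go up to 10 non-hydrogen atoms.

One molecule is a keto amide, a short open chain with two carbonyl carbons bonded to each other. C7 is the ketone carbon: it bears a methyl group and a doubly bonded oxygen, and its remaining bond goes to C6. C6 is the amide carbon: it bears a doubly bonded oxygen and an amino group. The other molecule is a methylcyclopropene, a three-membered carbon ring with its double bond between C3 and C9. C3 bears a methyl group, C9 bears one hydrogen, and the third ring atom is a methylene carbon bonded to both of them.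

C3-C7 forms between the ring carbon with the methyl group and the ketone carbon. C9-C6 forms between the ring carbon with the hydrogen and the amide carbon. In the same step C6-C7 breaks, and C3-C9 drops to a single bond.

The product is one molecule that carries every atom of both reactants, a cyclopropane with its two carbonyl groups on neighbouring ring carbons. C3 now bears an acetyl group as well as its methyl group, and C9 bears an amide group as well as its hydrogen. Both C3 and C9 are drawn as stereocentres, each with a defined configuration.

The two barriers told here count from the separated molecules; in this class two molecules meet at the saddle point; all at B3LYP-D3(BJ)/def2-SVP in the gas phase, the geometries and harmonic frequencies too. At absolute zero the vibrations still hold energy, the zero-point energy; its change up to the saddle point corrects the electronic barrier. With zero-point energy the barrier of this step reads 45.1 kcal/mol, in electronic energy 44.3 kcal/mol: they differ by the correction, +0.8 kcal/mol. 186 steps counted for the class: a median correction of +0.9 kcal/mol, four in five between +0.1 kcal/mol and +1.5 kcal/mol; this step's correction lies inside that range. A margin of 0.8 kcal/mol around the electronic barrier plus 0.9 kcal/mol took in at least four in five of these steps: keep it for a further step. The rule's answer for this step is 45.2 kcal/mol, the calculated barrier 45.1 kcal/mol; they part by 0.1 kcal/mol: inside the margin.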